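Problem: `CC[O:2][C:4](=O)O.[O:7]=[NH:6]>>CC[O:2][NH:6][O:7][C:4](=O)O`. How high is the barrier, and what are the lengths of N6-O2, C4-O7 and C4-O2 at the transition state? The answer is wanted in the following convention. The RGD1 data set gives the saddle point and the energies: electronic energies at B3LYP-D3/TZVP in the gas phase, each side as the set optimised it, each molecule on its own. Ours, on the set's geometries, are the bond orders (Wiberg, IAO basis) and the IAO charges, at B3LYP-D3(BJ)/def2-SVP. The set assigned the saddle point to this reaction with a trained classifier, and it reports no path followed from it at a DFT level.

Solution. What has to be known before anything else? Which bonds differ between the two drawn sides. In the reactant `CC[O:2][C:4](=O)O` the ethoxy oxygen O2 is bonded to the carbonyl carbon C4, and in `[O:7]=[NH:6]` N6 is double-bonded to O7. In the product `CC[O:2][NH:6][O:7][C:4](=O)O` the atoms N6 and O7 stand between O2 and C4. So N6-O2 forms, C4-O7 forms, and C4-O2 breaks. N6-O7 drops to a single bond.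

What shape does the saddle point have? The reacting atoms O2, C4, O7 and N6 form a ring of four atoms.

How long are the three forming and breaking bonds in that ring? The optimised structure has N6-O2 at 1.76 Å and C4-O7 at 1.76 Å and C4-O2 at 1.72 Å at the transition state.

How far has each bond changed there? On the shares: N6-O2 has made 57% of its change in bond order, and C4-O2 has made 53% of its change in bond order. For the second new bond, C4-O7 has made 43% of its change in bond order. Where does that place the saddle point between the two sides? By the computed bond orders, on average the three forming and breaking bonds stand at 51% of their change in bond order, and the transition state is central.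

How high is the climb? The calculation finds a barrier of 60.2 kcal/mol above the separate reactants. What does the reaction itself cost or return? The two sides differ by a reaction energy that comes to 2.2 kcal/mol. And the way back? It has a reverse barrier of 58.0 kcal/mol above the product.

In short: a barrier of 60.2 kcal/mol above the separate reactants at B3LYP-D3/TZVP; N6-O2 at 1.76 Å and C4-O7 at 1.76 Å and C4-O2 at 1.72 Å at the transition state.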